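We begin where the forecaster began, with the drawing alone on the board: `CC(C)[C@@H]1[C@@H](C)[C@@H:2]2[N:9]=[N:1][C@H:5]1[CH:7]=[N:4]2>>CC(C)[C@@H]1[C@@H](C)[CH:2]=[N:4][CH:7]=[CH:5]1.[N:1]#[N:9]`.

As drawn, from left to right, this step is a retro-Diels-Alder loss of dinitrogen from the bridged adduct of an azine and an alkene or allene.

The forecaster thought first of dinitrogen, and it reasoned that so stable a small molecule would give this step a very large driving force. Let us read the drawing with it. C2 and C5 are the bridgeheads of a bicyclic cage. Three bridges of two atoms each join them: N9 and N1, then N4 and C7, then the two saturated carbons that bear the methyl and isopropyl groups. C5-N1 breaks and N9-C2 breaks, and the two nitrogens leave as dinitrogen. N1-N9 ends as the triple bond of that molecule. C2-N4 rises to a double bond, C5-C7 rises to a double bond, and N4-C7 drops to a single bond. The organic product is a six-membered ring with one nitrogen in it.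

The forecaster reasoned that release of the cage and new conjugation would add to the driving force. It concluded that so strongly exothermic a step should have an early transition state. It argued that the two breaking bonds would need to stretch only a short way before the system slid downhill. The forecaster judged the two bonds nearly equivalent, and it guessed a length for each on that footing. The forecaster guessed the barrier from how readily it thought dinitrogen should leave.

Now we turn to the calculation. Before any energy goes on the board, we fix the convention: the level is ωB97M-V/def2-TZVP//B3LYP-D3(BJ)/def2-SVP in the gas phase, the energies are given in electronic energy with zero-point energy and a barrier is counted from the reactant at its lowest located minimum, unless something else is named. For the overall step the calculation gives a -36.8 kcal/mol reaction energy in electronic energy with zero-point energy between the separate, relaxed molecules of the two sides at ωB97M-V/def2-TZVP//B3LYP-D3(BJ)/def2-SVP in the gas phase. Between the two ends stands a saddle point with a single imaginary frequency of 509i cm-1. How high is the climb to it? We line the methods up on one set of structures. With the saddle point and the minima on both sides kept as optimised at B3LYP-D3(BJ)/def2-SVP, the barrier in electronic energy with zero-point energy above the reactant at its lowest located minimum in the gas phase comes to 6.4 kcal/mol at B3LYP-D3(BJ)/def2-SVP, 6.0 kcal/mol at B3LYP/6-31G(d), 5.0 kcal/mol at B3LYP-D3(BJ)/def2-TZVP, 11.5 kcal/mol at ωB97X-D/def2-SVP and 9.8 kcal/mol at ωB97M-V/def2-TZVP. The blind forecast of 27.0 kcal/mol for the barrier in electronic energy with zero-point energy above the reactant at its lowest located minimum at ωB97M-V/def2-TZVP//B3LYP-D3(BJ)/def2-SVP in the gas phase was 17.2 kcal/mol too high.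

Next we look at the two bonds that break. The reactant has C5-N1 measuring 1.51 Å at the reactant end of the path and N9-C2 measuring 1.51 Å. At the transition state the optimised structure has C5-N1 measuring 1.87 Å at the transition state. The forecast of 2.10 Å for C5-N1 was 0.23 Å too long. On the other side of the cage we find N9-C2 measuring 1.80 Å. The forecast of 2.15 Å for N9-C2 was 0.35 Å too long. N9-C2 at the transition state, 1.80 Å, is shorter than C5-N1, 1.87 Å. The motion in the imaginary mode comes next. Of the stretching of the two breaking bonds in the imaginary mode, C5-N1 makes up 57%; of the stretching of the two breaking bonds in the imaginary mode, N9-C2 makes up 43%.

We need one more yardstick here. The bond orders are of Wiberg's kind, in the IAO basis and the charges are IAO charges, at B3LYP-D3(BJ)/def2-SVP. The two breaking bonds carry a C5-N1 bond order of 0.55 at the transition state and an N9-C2 bond order of 0.58. In the azo bridge we see an N1-N9 bond order of 2.35. Around the ring we see a C5-C7 bond order of 1.27, a C2-N4 bond order of 1.28 and an N4-C7 bond order of 1.57.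

The charges go on the board in pairs. One nitrogen shows N1 with a charge of -0.11 e at the reactant end of the path and N1 with a charge of -0.07 e at the transition state. The other shows N9 with a charge of -0.11 e at the reactant end of the path and N9 with a charge of -0.07 e at the transition state. One bridgehead has C5 with a charge of -0.09 e at the reactant end of the path and C5 with a charge of -0.11 e at the transition state. The other has C2 with a charge of 0.04 e at the reactant end of the path and C2 with a charge of 0.05 e at the transition state.

How far along has the change come? C5-N1 has covered 42% of the way to its product bond order, and N9-C2 has covered 38% of the way to its product bond order. On average the two breaking bonds stand at 40% of their change in bond order. The calculation also gives a synchronicity of 0.95 at the transition state. C5-N1 and N9-C2 are about equally far along at the transition state, and along the path the bonds change in one stage. The blind forecast that the transition state would be early holds: the transition state is early.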